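`Clc1ccccc1[C:8]#[N+:4][S-:1].CS[CH:5]=[CH2:9]>>CS[C@H:5]1[C:8](c2ccccc2Cl)=[N:4][S:1][CH2:9]1`

`[CH:8]#[N+:4][S-:1].CS[CH:5]=[CH2:9]>>CS[C@H:5]1[CH:8]=[N:4][S:1][CH2:9]1`

Each of the two reactions drawn here, read from left to right, is a 1,3-dipolar cycloaddition of a nitrile sulfide to an alkene.

Both reactions start from the same alkene, methyl vinyl sulfide: C5 carries the sulfur with its methyl group, and C9 is the bare methylene end. The other partner brings the same reacting chain in both cases, the three atoms C8, N4 and S1, with C8 triply bonded to N4, a formal plus on N4 and a formal minus on S1. The bond work is the same in the 2-chlorophenyl member and the hydrogen member. Two bonds form: C8-C5 and S1-C9. C5-C9 drops to a single bond. C8-N4, triple as drawn in the reactant, is double as drawn in the product. No bond breaks as drawn. The one change between the members sits on C8 itself, an atom of the new C8-C5 bond. In the 2-chlorophenyl member, C8 carries a benzene ring with a chlorine on the ring carbon next to the point of attachment; in the hydrogen member, C8 carries a hydrogen. Each product is a five-membered ring with sulfur and nitrogen side by side. In that ring, C5 still bears the methyl sulfide group, and C8 keeps the group it started with.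

Every barrier below is computed at B3LYP-D3(BJ)/def2-SVP in the gas phase; one set of geometries, from B3LYP-D3(BJ)/def2-SVP, serves both kinds of energy, and the harmonic frequencies come from there too; the zero of both barriers is the separated molecules; gaps of 1.0 kcal/mol or less are left uncalled; the free energies are for 298.15 K, each molecule taken as an ideal gas at 1 atm; the free energy, unlike the electronic energy, counts that two separate molecules give up free motion to reach one saddle point.

In electronic energy the calculation gives 6.0 kcal/mol for the 2-chlorophenyl member and 5.9 kcal/mol for the hydrogen member: 0.1 kcal/mol apart, and so too close to call.

The 2-chlorophenyl member's barrier stands at 19.2 kcal/mol and the hydrogen member's at 17.8 kcal/mol in free energy: the two lie 1.4 kcal/mol apart, and the hydrogen member has the lower barrier.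

Going from electronic energy to free energy, the barrier of the 2-chlorophenyl member moves by +13.2 kcal/mol, that of the hydrogen member by +11.9 kcal/mol; the gap between the two, counted as the hydrogen member's barrier less the 2-chlorophenyl member's, changes from -0.1 kcal/mol to -1.4 kcal/mol, by 1.3 kcal/mol.

Taking the counted pairs of the class together, 522 pairs of 364 reactions, barriers move by 13.0 kcal/mol in the median, gaps by 0.5 kcal/mol, each taken without its sign; in eight of ten pairs the gap moves by 1.0 kcal/mol at most; the order that is called in electronic energy, in 284 pairs, stands in free energy in 229, is turned round in 1 and is too close to call in 54; this pair is among those counted.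

With a further pair of the class in view, what the gap is in electronic energy serves as the estimate in free energy, and eight of ten stay within 1.0 kcal/mol of that; against a gap's 0.5 kcal/mol, a barrier's own median move is 13.0 kcal/mol: twice as much or more; these numbers leave aside how near the harmonic treatment comes to the truth.

This pair's gap moves by 1.3 kcal/mol, beyond the allowance of 1.0 kcal/mol; too close to call in electronic energy, the pair's order is called in free energy: the hydrogen member has the lower barrier.

How often such an estimate holds was counted on some computed cases of the class; for further cases it may hold less often.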